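`C[Se@:1](=[O:3])[C:4](C)(C)[CH2:9]CC1CC1`

What is the barrier of the step below, and how does its value depend on the kind of energy and the starting point of the count? Se1 carries a methyl group, the doubly bonded O3 and C4. C4 bears two methyl groups, and its neighbour C9 bears H9 and a cyclopropylmethyl group. The step as drawn is `C[Se@:1](=[O:3])[C:4](C)(C)[CH2:9]CC1CC1>>C[Se:1][OH:3].C[C:4](C)=[CH:9]CC1CC1`. The H9-O3 bond forms, the H9-C9 and C4-Se1 bonds break, Se1-O3 drops to a single bond, and C9-C4 rises to a double bond.

The step drawn here, read from left to right, is a selenoxide syn elimination.

The forecaster reasoned that the new alkene would be trisubstituted and that this would lower both the barrier and the reaction energy. It reasoned that the tertiary carbon C4 would make the carbon-selenium bond weaker. The forecaster expected O3 to be strongly basic and well aligned with H9. The forecaster thought the selenoxide a high-energy species. It reasoned that a strong oxygen-hydrogen bond and a carbon-carbon pi bond would repay the loss of the weak carbon-selenium bond and the carbon-hydrogen bond. It expected the step to be exothermic in electronic energy.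

Turning to the energies, what follows is electronic energy at ωB97M-V/def2-TZVP on geometries from B3LYP-D3(BJ)/def2-SVP in the gas phase, with each barrier counted from the reactant at its lowest located minimum, wherever nothing else is named. The climb comes to a barrier of 24.4 kcal/mol above the reactant at its lowest located minimum, in electronic energy at ωB97M-V/def2-TZVP//B3LYP-D3(BJ)/def2-SVP in the gas phase. On the height of this climb: the blind forecast of 20.0 kcal/mol for the barrier in electronic energy above the reactant at its lowest located minimum at ωB97M-V/def2-TZVP//B3LYP-D3(BJ)/def2-SVP in the gas phase lies 4.4 kcal/mol under the calculated value.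

Next in line comes a barrier of 20.9 kcal/mol above the reactant at its lowest located minimum, in electronic energy with zero-point energy at ωB97M-V/def2-TZVP//B3LYP-D3(BJ)/def2-SVP in the gas phase. The enthalpy of activation is the enthalpy difference at constant pressure between the transition state and the reactant, with the thermal terms of each included. For this quantity the step has a barrier of 20.9 kcal/mol above the reactant at its lowest located minimum, in enthalpy at ωB97M-V/def2-TZVP//B3LYP-D3(BJ)/def2-SVP in the gas phase. Free energy brings a barrier of 20.3 kcal/mol above the reactant at its lowest located minimum, in free energy (harmonic, 1 atm) at ωB97M-V/def2-TZVP//B3LYP-D3(BJ)/def2-SVP in the gas phase. The other standard state gives a barrier of 20.3 kcal/mol above the reactant at its lowest located minimum, in free energy (harmonic, 1 M) at ωB97M-V/def2-TZVP//B3LYP-D3(BJ)/def2-SVP in the gas phase. The treatment of the low modes after Grimme gives a barrier of 20.4 kcal/mol above the reactant at its lowest located minimum, in free energy (low modes after Grimme, 1 atm) at ωB97M-V/def2-TZVP//B3LYP-D3(BJ)/def2-SVP in the gas phase. Its counterpart at the other standard state is a barrier of 20.4 kcal/mol above the reactant at its lowest located minimum, in free energy (low modes after Grimme, 1 M) at ωB97M-V/def2-TZVP//B3LYP-D3(BJ)/def2-SVP in the gas phase.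

The minimum at the reactant end of the path is a starting point of its own. The count from it comes to a barrier of 24.1 kcal/mol above the minimum at the reactant end of the path, in electronic energy at ωB97M-V/def2-TZVP//B3LYP-D3(BJ)/def2-SVP in the gas phase.

The path ends at a reaction energy of -7.3 kcal/mol between the minima at the two ends of the path, in electronic energy at ωB97M-V/def2-TZVP//B3LYP-D3(BJ)/def2-SVP in the gas phase. It also shows a reaction energy of -10.2 kcal/mol between the minima at the two ends of the path, in electronic energy at B3LYP-D3(BJ)/def2-SVP in the gas phase. Separation yields a reaction energy of 0.4 kcal/mol between the separate, relaxed molecules of the two sides, in electronic energy at ωB97M-V/def2-TZVP//B3LYP-D3(BJ)/def2-SVP in the gas phase. The blind forecast of -14.0 kcal/mol for the reaction energy in electronic energy between the separate, relaxed molecules of the two sides at ωB97M-V/def2-TZVP//B3LYP-D3(BJ)/def2-SVP in the gas phase lies 14.4 kcal/mol under the calculated value.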